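Handed `O=[C:7]=[CH:6]Br.O=[N+]([O-])c1cccc([CH:4]=[O:3])c1>>O=[N+]([O-])c1cccc([C@@H:4]2[C@H:6](Br)[C:7](=O)[O:3]2)c1`, the forecaster thought of the aldehyde oxygen O3 as a nucleophile and of the central ketene carbon C7 as the electrophilic site it would attack. The step drawn here, read from left to right, is a [2+2] cycloaddition of a ketene with a carbonyl compound to a beta-lactone. Partner A is `O=[C:7]=[CH:6]Br`, which bears C6 and C7, and partner B is `[O:3]=[CH:4]c1cccc([N+](=O)[O-])c1`, which bears O3 and C4. Two bonds must form, C6-C4 and C7-O3. The bromine stays on C6, and C4 keeps its aromatic ring, which bears a nitro group in the meta position. The product, `O=C1O[C@H](c2cccc([N+](=O)[O-])c2)[C@@H]1Br`, contains a four-membered ring.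

What could be inferred from these structures alone? The forecaster reasoned that the bromine should draw electron density from the sigma framework and make C7 a better electrophile. It reasoned that the nitro group should lower the electron density at O3 and weaken its nucleophilicity. The same group was thought to make C4 a better acceptor. The forecaster judged that the bromine and nitro effects would partly offset each other, and it guessed a figure for the barrier of this uncatalysed thermal ring closure. The forecaster expected C7-O3 to be near bonding at the saddle point, and it expected C6-C4 to be still long. The forecaster judged the transition state central overall since one bond would be largely made while the other would be only beginning.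

Each of those claims needs testing, and the path itself comes before any of them. How many stages does it have? The path has a single stage, and its saddle point carries a single imaginary frequency of 372i cm-1.

What distances does that saddle point have? The optimised structure has C7-O3 measuring 1.72 Å at the transition state, and the product has C7-O3 measuring 1.37 Å at the product end of the path. The blind forecast of 1.85 Å for C7-O3 at the transition state was 0.13 Å too long, which counts as a hit. The carbon-carbon distance needs the same scrutiny. Here the calculation shows C6-C4 measuring 2.43 Å, and the product has C6-C4 measuring 1.56 Å at the product end of the path. The blind forecast of 2.45 Å for C6-C4 at the transition state was 0.02 Å too long, which counts as a hit.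

Geometry alone leaves the cost open, and a cost needs a convention: what follows is electronic energy at ωB97M-V/def2-TZVP on geometries from B3LYP-D3(BJ)/def2-SVP in the gas phase wherever nothing else is named, with each barrier counted from the separated molecules. Which partner pays for reaching the saddle point? Here the electronic distortion energy of partner B at B3LYP-D3(BJ)/def2-SVP in the gas phase, 6.0 kcal/mol, is smaller than that of partner A, 20.6 kcal/mol. Does that bookkeeping close? The 20.6 kcal/mol of electronic energy to distort partner A, the 6.0 kcal/mol of electronic energy to distort partner B and the electronic interaction energy of -12.1 kcal/mol between them add up to the barrier of 14.5 kcal/mol in electronic energy above the separated molecules at B3LYP-D3(BJ)/def2-SVP in the gas phase. That balance belongs to the geometry level, and the question of height remains open at the level chosen for the energies. The calculation arrives at a barrier in electronic energy above the separated molecules at ωB97M-V/def2-TZVP//B3LYP-D3(BJ)/def2-SVP in the gas phase that comes to 20.3 kcal/mol. The blind forecast of 33.0 kcal/mol for the barrier in electronic energy above the separated molecules at ωB97M-V/def2-TZVP//B3LYP-D3(BJ)/def2-SVP in the gas phase was 12.7 kcal/mol too high. What of the two ends of the step? Between them stands a reaction energy in electronic energy between the separate, relaxed molecules of the two sides at ωB97M-V/def2-TZVP//B3LYP-D3(BJ)/def2-SVP in the gas phase that comes to -33.2 kcal/mol.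

One question remains: what has happened to the electrons and the bonds by the saddle point? Answering it requires definitions, and the charges are IAO charges and the bond orders are of Wiberg's kind, in the IAO basis, at B3LYP-D3(BJ)/def2-SVP. Which frontier orbitals stand closest across the two partners? The gap from the HOMO of partner A to the LUMO of partner B at B3LYP-D3(BJ)/def2-SVP, 3.6 eV, is smaller than the gap from the HOMO of partner B to the LUMO of partner A at B3LYP-D3(BJ)/def2-SVP, 5.3 eV. Does charge actually cross between them? Partner A has taken up 0.03 e of charge at the transition state, and partner B has given up 0.03 e of charge at the transition state. Inside the partners, the saddle point has C6-C7 with a bond order of 1.37 at the transition state and C4-O3 with a bond order of 1.35. Now the new bonds, each measured against its own full change. C7-O3 stands at 47% of its change in bond order, and C6-C4 stands at 24% of its change in bond order. Across the pair, the two forming bonds have made 35% of their change in bond order on average. The same structure has a synchronicity of 0.67 at the transition state. The blind forecast that the transition state would be central does not hold: the saddle point is early.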